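`FC(F)[C:5]#[C:9][CH2:2][O:8][CH:4]=[CH2:1]`

A difluoromethyl group sits on C5, one end of the carbon-carbon triple bond of the reactant, and the carbon of that group carries two fluorine atoms and one hydrogen. The other end of the triple bond, C9, is bonded to the methylene carbon C2, and C2 carries the ether oxygen O8. The second neighbour of O8 is C4, a vinyl carbon with one hydrogen, and its double bond ends at the methylene carbon C1. The reaction as drawn is `FC(F)[C:5]#[C:9][CH2:2][O:8][CH:4]=[CH2:1]>>FC(F)[C:5]([CH2:1][CH:4]=[O:8])=[C:9]=[CH2:2]`. As drawn, from left to right, this step is a propargyl Claisen-type [3,3]-sigmatropic rearrangement to an allene. The reacting atoms C1, C4, O8, C2, C9 and C5 form an open chain in the reactant, which contains no ring, and the two ends of that chain are C1 and C5. The product is an isomer of the reactant: no atom is gained or lost, and every hydrogen stays on its carbon. One bond forms: C1-C5, a carbon-carbon single bond between the vinyl methylene carbon and the alkyne carbon that holds the difluoromethyl group. One bond breaks: O8-C2, which joins the ether oxygen to the methylene carbon. The other four changes are changes of order within the chain. C4-O8 rises to a double bond, C1-C4 drops to a single bond, C2-C9 rises to a double bond, and C9-C5 goes from triple to double. At the saddle point the six reacting atoms form a ring of six atoms. New in the product `[CH2:2]=[C:9]=[C:5]([CH2:1][CH:4]=[O:8])C(F)F` are an aldehyde group, made up of C4 with its hydrogen and O8, and an allene unit running through C5, C9 and C2; C5 now bears the difluoromethyl group and the methylene carbon C1. B3LYP-D3(BJ)/def2-SVP, gas phase, for energies, geometries and harmonic frequencies alike; in this class one molecule passes through the saddle point, and both barriers count from the reactant at its lowest located minimum. The energy that vibrations keep at absolute zero, the zero-point energy, differs between starting point and saddle point: that difference is added. The barrier goes from 23.7 kcal/mol in electronic energy to 22.7 kcal/mol with zero-point energy: by -1.0 kcal/mol. 177 reactions of the class are counted: their median correction is -1.8 kcal/mol, and four of five run from -2.0 kcal/mol to -1.1 kcal/mol. Among these reactions a correction of -1.8 kcal/mol brought the electronic barrier to the one with zero-point energy, within a margin of 0.7 kcal/mol, in at least four cases in five. For this reaction the median correction gives 21.9 kcal/mol, the computed barrier 22.7 kcal/mol: a gap of 0.8 kcal/mol, outside the margin.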